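The methyl member is drawn as `Brc1ccc([C:6]([CH:9]=[C:4]=[O:1])=[O:10])cc1.C[CH:3]=[O:7]>>C[C@@H:3]1[O:10][C:6](c2ccc(Br)cc2)=[CH:9][C:4](=[O:1])[O:7]1`, and the hydrogen member as `Brc1ccc([C:6]([CH:9]=[C:4]=[O:1])=[O:10])cc1.[CH2:3]=[O:7]>>Brc1ccc([C:6]2=[CH:9][C:4](=[O:1])[O:7][CH2:3][O:10]2)cc1`. Taken from left to right as drawn, each of the two reactions is a [4+2] cycloaddition of an alpha-oxoketene with a carbonyl compound to a 1,3-dioxin-4-one.

The single change between the two structures is the group on C3: a methyl group in the methyl member, a hydrogen atom in the hydrogen member. Each left-hand side holds two molecules. One, common to both members, is the alpha-oxoketene: C6 bears the bromophenyl ring, has a double bond to O10 and a single bond to C9, and C9 has a double bond to C4, the ketene carbon that carries O1. The other molecule is acetaldehyde in the methyl member and formaldehyde in the hydrogen member, with a double bond between C3 and O7 in each.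

Each right-hand side holds one molecule, built on a six-membered ring that runs C3, O10, C6, C9, C4, O7. In both members two bonds form, O10-C3 and C4-O7, and these close the ring. C3-O7, O10-C6 and C9-C4 each drop to a single bond, and C6-C9 rises to a double bond.

The changed group stands directly on C3, an atom whose bonds change. On the left-hand side, C3 is the carbonyl carbon of the partner; on the right-hand side, it is the ring atom between O7 and O10.

Reactants and products keep the structures optimised at B3LYP-D3(BJ)/def2-SVP, at whichever level their energy is computed; for both members the reaction energy is taken between the separate, relaxed molecules of the two sides, right-hand side less left-hand side; reaction energies are ranked with their signs, the more negative being the lower, and not ranked at 1.0 kcal/mol or less apart; only the level changes; the reaction energies stay electronic and in the gas phase.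

For the reaction energy at M06-2X/def2-TZVP the calculation returns -35.1 kcal/mol for the methyl member and -37.8 kcal/mol for the hydrogen member; the two differ by 2.7 kcal/mol, with the hydrogen member the lower.

The methyl member has a reaction energy of -32.8 kcal/mol at ωB97M-V/def2-TZVP, the hydrogen member one of -34.9 kcal/mol: a difference of 2.1 kcal/mol, and the hydrogen member lies lower.

The difference, the hydrogen member's reaction energy less the methyl member's, is itself a reaction energy: that of a formal exchange, the hydrogen member's reaction run forwards and the methyl member's run backwards.

The shifts from M06-2X/def2-TZVP to ωB97M-V/def2-TZVP are +2.3 kcal/mol (the methyl member) and +2.9 kcal/mol (the hydrogen member); the difference between the two changes by 0.6 kcal/mol, from -2.7 kcal/mol to -2.1 kcal/mol.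

Within the class (828 counted pairs from 470 reactions), signs aside, the median is 1.9 kcal/mol for a reaction energy's shift and 0.3 kcal/mol for a difference's change, and 0.5 kcal/mol bounds the change in eight pairs out of ten; 571 pairs can be ranked at M06-2X/def2-TZVP, and at ωB97M-V/def2-TZVP the ranking is unchanged in 531, reversed in none and lost, as too close, in 40; this pair is one of the pairs counted for the class.

Looking ahead to the next pair of this class, no correction is applied: the difference at M06-2X/def2-TZVP is taken over at ωB97M-V/def2-TZVP, and eight times out of ten that misses by 0.5 kcal/mol or less; in 531 of the 571 ranked pairs the lower member stays the same; a difference changes by 0.3 kcal/mol in the median, a reaction energy on its own shifts by 1.9 kcal/mol: at least twice as much; what is measured is the change of level, not the error of either level.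

The rule, applied to this pair, misses by 0.6 kcal/mol, outside the 0.5 kcal/mol allowed; at M06-2X/def2-TZVP as at ωB97M-V/def2-TZVP, the lower reaction energy belongs to the hydrogen member.

How often such an estimate holds was counted on some computed cases of the class; for further cases it may hold less often.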